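`C/[CH:6]=[O+:1]/[C:8](N)=C(\[O-])O.C[CH3:4]>>C[CH:6]([O:1][CH:8](N)C(=O)O)[CH2:4]C` is the first reaction, and `C[CH:12]=[CH2:10].O=[C:11]=[N:3]O>>C[CH:12]1[C:11](=O)[N:3](O)[CH2:10]1` is the second reaction. Note to self: get the atoms straight on each drawing, walking from left to right and asking who is attached to whom.

Start with the first reaction and take its left side apart. One molecule is `C/[CH:6]=[O+:1]/[C:8](N)=C(\[O-])O`. Its backbone runs from a methyl group through C6 and O1 to C8, and out to one unlabelled carbon. C6 carries the methyl group and one hydrogen, and it is double-bonded to O1. O1 bears the formal plus charge and has a single bond to C8. C8 carries an amino group and is double-bonded to the unlabelled carbon. That unlabelled carbon carries two oxygens: a hydroxy group and an oxygen with the formal minus charge. So the molecule is neutral overall, with plus and minus three bonds apart on the drawing. Its partner, `C[CH3:4]`, is plain ethane: two carbons, six hydrogens, single bonds throughout. The label picks out C4, one of the two carbons, and H4 is the name used here for one of the three hydrogens on C4.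

The right side is one molecule, `C[CH:6]([O:1][CH:8](N)C(=O)O)[CH2:4]C`. Six bonds change on the way there. C4-H4 breaks, and it is the one bond to hydrogen that breaks here. C8-H4 forms, so C8 ends with a hydrogen in the place of its double bond. C6-C4 forms, which ties the ethane carbon to the carbon that was double-bonded to O1. C6-O1 drops to a single bond, as does the bond from C8 to the unlabelled carbon, and that carbon's bond to the oxygen with the minus charge rises to a double bond. Read the product atom by atom. O1 is now a neutral ether oxygen with single bonds to C6 and C8. C6 has its methyl group, its hydrogen, O1 and C4, and C4 is now the methylene of an ethyl group. C8 has the amino group, the former H4, O1 and a carboxylic acid group. That acid group is the old unlabelled carbon, which now has a double bond to one oxygen and a hydroxy group on the other. Both formal charges are gone, and the open chain from the methyl group on C6 to the end of the ethyl group holds four carbons. C6 and C8 each end with four different groups attached, and the drawing leaves their arrangement unspecified. What is new at the end: one carbon-carbon bond between the two molecules, and one hydrogen on C8 that came from ethane.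

All barriers here stand at ωB97M-V/def2-TZVP on geometries from B3LYP-D3(BJ)/def2-SVP in the gas phase; each barrier is counted from the separated molecules. A frequency calculation at B3LYP-D3(BJ)/def2-SVP gives the zero-point and thermal terms; the temperature is 298.15 K. The barrier of the first reaction, kind by kind, in kcal/mol: 24.6 (electronic energy), 23.9 (with zero-point energy), 23.2 (enthalpy), 34.7 (free energy, harmonic, 1 atm), 33.3 (free energy, low modes after Grimme, 1 M).

The second reaction starts from `C[CH:12]=[CH2:10]`, which is propene. C12 carries the methyl group and one hydrogen, and it is double-bonded to C10, the terminal carbon with two hydrogens. Its partner is `O=[C:11]=[N:3]O`, a chain of four heavy atoms. An oxygen is double-bonded to C11, C11 is double-bonded to N3, and N3 has a single bond to a hydroxy group. C11 thus carries two double bonds and has no hydrogen, and the one hydrogen of the molecule sits on the hydroxy oxygen. Neither molecule has a formal charge.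

The right side is again one molecule, `C[CH:12]1[C:11](=O)[N:3](O)[CH2:10]1`. C12-C11 forms. C10-N3 forms. C12-C10 drops to a single bond. N3-C11 drops to a single bond. Walk round the product: C12 to C11, C11 to N3, N3 to C10, C10 back to C12, a ring of four atoms. C11 still has its double bond to oxygen, so the ring holds an amide, with N3 as its nitrogen. N3 still bears the hydroxy group, C12 its methyl group and its hydrogen, C10 its two hydrogens. Every hydrogen stays where the left side has it. What is new at the end is the ring itself, closed by two bonds between the two molecules.

The second reaction's barrier in kcal/mol: electronic energy 20.6; with zero-point energy 22.5; enthalpy 21.3; free energy (harmonic, 1 atm) 34.9; free energy (low modes after Grimme, 1 M) 33.1. At 298.15 K a move of the standard state from 1 atm to 1 M takes 1.9 kcal/mol (RT ln 24.46) off both free-energy barriers: two molecules become one saddle point in each reaction. What is left of the last step once the standard state is set aside, +0.5 in the first reaction and +0.1 kcal/mol in the second, is the low modes' treatment after Grimme.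

Now lay the two drawings next to each other. Each joins a small hydrocarbon to a partner that carries nitrogen and oxygen: ethane in the first reaction, propene in the second reaction. Ethane has single bonds alone, and propene has one double bond, which is among the bonds that change. One partner carries a formal plus and a formal minus, and the other carries neither. On the ethane side a single carbon makes a new bond to a heavy atom, C4 to C6, and a hydrogen goes across to C8, with O1 sitting between C6 and C8. On the propene side both alkene carbons make new bonds, C12 to C11 and C10 to N3. The ethane product is an open chain with an ether link, and the propene product is a ring.

Taking the ethane drawing and the propene drawing in turn, in the first reaction a hydrogen is among the atoms whose bonds form or break, in the second reaction none is; both start from two molecules and end as one; the two are paired because their electronic barriers lie within 5.0 kcal/mol, their heavy atoms within three, they share no molecule and are not of one class. The first reaction's barrier is the higher by 4.0 kcal/mol in electronic energy; in free energy (low modes after Grimme, 1 M) no more than 1.0 kcal/mol lies between the two. Zero-point energy changes the first reaction's barrier less the second's by -2.6, the step to enthalpy by +0.5, the step to free energy by -2.1 and the last step by +0.4 kcal/mol: -3.8 kcal/mol in all, from +4.0 kcal/mol in electronic energy to +0.2 kcal/mol in free energy (low modes after Grimme, 1 M); a plus raises the first reaction's barrier against the second's. No other step moves the gap as far as zero-point energy does; that step leads in 57 of every 100 pairs of this kind (a hydrogen at the changing bonds in one reaction alone; both from two molecules to one) drawn as this one is, computed alike, in which one step leads at all. With zero-point energy the first reaction's barrier changes by -0.7 and the second reaction's by +1.9 kcal/mol: the lower step, by 2.6 kcal/mol, is the first reaction's.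

C4-H4 sits in ethane, on the carbon that ends up bonded to C6, and H4 ends up on C8 of the other molecule. Above 2,500 cm-1 the first reaction has thirteen modes in the two separate molecules and twelve at the saddle point, the second seven and seven; in both the first count equals the number of bonds to hydrogen atoms; in the first reaction one bond to hydrogen breaks, C4-H4, and one such mode is missing at the saddle point; in the second reaction none breaks and none is missing. Sorting each drawing's bonds to hydrogen from everything else, the first reaction's zero-point step has -4.5 from the modes above 2,500 cm-1 and +3.8 kcal/mol from all other modes together, the second's +0.4 and +1.5 kcal/mol: the part of the modes above 2,500 cm-1 is the lower in the first reaction, by 4.9 kcal/mol. For ethane on the one side and propene on the other, the zero-point step is the lower where a hydrogen is among the atoms whose bonds form or break, as in 67 of 100 pairs of this kind; here every pair of the kind is counted, whichever step leads, and only the two zero-point steps are compared. The modes above 2,500 cm-1 are the stretches of the bonds to hydrogen; in the first reaction the hydrogen whose bond breaks has no such stretch at the saddle point, and that stretch's zero-point energy comes off the barrier; all other modes together take back 2.3 kcal/mol of the 4.9 kcal/mol that the modes above 2,500 cm-1 put between the two zero-point steps.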